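The bonds that have to break in `CC(C)=[C:6]1[O:7][C:9](=O)[C@@H:8]1c1ncco1>>CC(C)=[C:6]=[CH:8]c1ncco1.O=[C:9]=[O:7]` are C8-C9 and O7-C6.

As drawn, from left to right, this step is a loss of carbon dioxide from a 4-alkylidene beta-lactone to an allene.

The reactant holds a ring of four atoms: O7 links C6 to C9, and C8 joins C9 back to C6. C6 carries a double bond outside the ring to a carbon bearing two methyl groups. C9 is the carbonyl carbon of the lactone, with its second oxygen outside the ring. C8 is a stereocentre and bears one hydrogen and an oxazole ring, attached through the carbon between that ring's nitrogen and oxygen. The two breaking bonds lie on opposite sides of the four-membered ring, and their loss splits the molecule in two. C8-C6 rises to a double bond. C6 now bears two double bonds, and C8 bears its double bond, the hydrogen and the oxazole ring. C9-O7 rises to a double bond, and C9 departs with both oxygens as carbon dioxide.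

Electronic energies in the gas phase, barriers from the reactant at its lowest located minimum; both levels on geometries from B3LYP-D3(BJ)/def2-SVP.

From M06-2X/def2-TZVP to ωB97M-V/def2-TZVP this step's barrier goes from 47.7 kcal/mol to 46.8 kcal/mol: by -0.9 kcal/mol.

Over 60 steps of the class, computed alike, that change has a median of -1.1 kcal/mol; its middle eight tenths run from -1.4 kcal/mol to -0.7 kcal/mol: this step lies inside that span.

Take the barrier at M06-2X/def2-TZVP of a next step computed alike and add the median of its class; the barrier at ωB97M-V/def2-TZVP should lie within 0.4 kcal/mol of that: in the class itself that held for eight of ten or more of the steps.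

This step's own two misses: 0.9 kcal/mol with nothing added, 0.2 kcal/mol with the median added (46.6 kcal/mol against 46.8 kcal/mol); the second is within the allowance.

The 60 steps counted include this step.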